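`COc1cc(C[NH:3]c2nn[nH]n2)c[c:5]([I:7])c1[O:6][C@@H](C)c1ccccc1.[Cu:9]<-1(<-[NH:2](C)CC[NH:4]1C)[N:1]1C(=[O:8])CCC1`

We begin with the organic partner, an aryl iodide whose ring carbon C5 carries I7, and the copper complex it meets: `COc1cc(C[NH:3]c2nn[nH]n2)c[c:5]([I:7])c1[O:6][C@@H](C)c1ccccc1.[Cu:9]<-1(<-[NH:2](C)CC[NH:4]1C)[N:1]1C(=[O:8])CCC1>>[Cu:9]<-1([N:1]2C(=[O:8])CCC2)([I:7])(<-[NH:4](CC[NH:2]1C)C)[c:5]1c([O:6][C@H](c2ccccc2)C)c(OC)cc(C[NH:3]c2nn[nH]n2)c1`. The aryl halide is not yet bound to Cu9 at the start, and its approach is part of the climb. A neural network potential named OrbMol v2 yielded both geometries and energies. On the ring, O6 sits on the carbon next to C5 and carries a phenylethyl group, a methoxy group stands beside it, and further round an aminomethyl arm ends in a tetrazole, with H3 on its amine nitrogen. What sits on the metal? The ligands of Cu9 at the start include dimethylethylenediamine and a deprotonated pyrrolidinone. H2 and H4 are the hydrogens on the diamine nitrogens, and O8 is the carbonyl oxygen of the lactam ring. The step is the cleavage of an aryl-halogen bond at a neutral copper complex, an oxidative addition. Which atoms move? In the drawing Cu9-C5 and Cu9-I7 form, and C5-I7 breaks. Do the partners begin as separate bodies? At the start the two molecules form one complex. Which spin state do we assign? All three points were computed as singlets. Now we let the three points speak, starting with the bond that goes. C5-I7 runs from 2.09 Å through 2.48 Å at the top to 3.07 Å. At the top Cu9-C5 is 2.00 Å, at the finish 1.90 Å, and Cu9-I7 is 2.50 Å at the top and 2.51 Å at the finish. At the top Cu9-N1 is 2.00 Å, at the finish 1.92 Å. What happens to the angles at the metal? The angle C5-Cu9-I7 is 66° at the top and 87° at the finish, and the angle N1-Cu9-C5 goes from 91° at the top to 83° at the finish. Which hydrogens stay in touch with the oxygens as the metal inserts? H3···O8 runs from 1.8 Å through 2.0 Å at the top to 2.7 Å. The contact H2···O8 is 4.1 Å at the outset, 1.9 Å at the top and 1.9 Å at the finish. The contact H4···O6 runs from 2.1 Å through 4.8 Å at the top to 4.7 Å. We turn to the energies. OrbMol v2 aims to copy ωB97M-V/def2-TZVPD, and a small network trained at this level on similar steps corrected the electronic energies. The electronic energies hold no zero-point energy. How tall is the climb? The scale is gas-phase electronic energy, from the first minimum. The path crosses a saddle point 20.5 kcal/mol above the start. One conformer and arrangement of the partners was followed, and a lower one may exist. How does the finish compare with the start? Counted from the start, the final form is 17.9 kcal/mol higher. In one direction, forward or back, the barrier is near the method's error. Only this step of the cycle was computed. Copper holds one nitrogen of the chelating ligand only loosely at the end of this step.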